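`F[B:7](F)[CH2:8]/[CH:6]=[CH:1]/c1ccco1`

B7-C1 has to be made and B7-C8 has to be broken in `F[B:7](F)[CH2:8]/[CH:6]=[CH:1]/c1ccco1>>F[B:7](F)[C@H:1](c1ccco1)[CH:6]=[CH2:8]`. As drawn, from left to right, this step is a 1,3-borotropic shift of an allylboron compound. The left side is `F[B:7](F)[CH2:8]/[CH:6]=[CH:1]/c1ccco1`, a boron atom, B7, with two fluorines on it and a chain of three carbons running out to a furan ring. That chain begins at the methylene carbon C8, which holds B7 by a single bond and is singly bonded to C6. C6 is joined to C1 by a double bond, drawn trans, with C8 on one end and the furan ring on the other. The ring is attached to C1 through its carbon next to the oxygen, and C1 carries one hydrogen. The right side is `[CH2:8]=[CH:6][C@H:1]([B:7](F)F)c1ccco1`, and here B7 with its two fluorines is bonded to C1. C1 carries four different groups, namely boron, hydrogen, the furan ring and C6, and the drawing gives this centre one definite handedness. At the other end of the chain, C8 is a methylene end with two hydrogens. C8-C6 rises to a double bond, and C6-C1 drops to a single bond. Electronic energies in the gas phase are used throughout; one set of geometries, optimised at B3LYP-D3(BJ)/def2-SVP, serves both levels; reaction energies are differences between the reactant and the product, each at its lowest located minimum. For this step the calculation gives a reaction energy of 9.8 kcal/mol at B3LYP/def2-SVP and of 8.5 kcal/mol at B3LYP-D3(BJ)/def2-SVP; the shift is -1.3 kcal/mol. Among the 211 steps counted for this class, shifts run from -2.9 kcal/mol to -0.8 kcal/mol in eight cases of ten, with a median of -1.9 kcal/mol; this step is among those counted and lies inside that span. For a further step of this class, the class's rule gives that step's reaction energy at B3LYP-D3(BJ)/def2-SVP as the one at B3LYP/def2-SVP less 1.9 kcal/mol, allowing 1.1 kcal/mol, as far as that span reaches from the median; what the margin covers is the shift's spread among the counted steps, not the error of either level. This step by the rule: 9.8 kcal/mol less 1.9 kcal/mol comes to 7.9 kcal/mol, against 8.5 kcal/mol at B3LYP-D3(BJ)/def2-SVP; the two values lie 0.6 kcal/mol apart, inside the margin.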